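`C/C(C1OCCO1)=[C:7]1\[CH2:5][C:8](=O)[O:2]1`

Which bonds at C5, C7, C8 and O2 have to be made and broken in this step: `C/C(C1OCCO1)=[C:7]1\[CH2:5][C:8](=O)[O:2]1>>CC(C1OCCO1)=[C:7]=[O:2].O=[C:8]=[CH2:5]`?

As drawn, from left to right, this step is a [2+2] cycloreversion of a 4-alkylidene beta-lactone to two ketenes.

Take the bonds that are gone on the product side: C5-C7 breaks and C8-O2 breaks. No two atoms are joined on the right that were apart on the left. What is new on the right is a pair of double bonds between atoms that were already neighbours: C5-C8 rises to a double bond, and O2-C7 rises to a double bond.

The left side is a single molecule, `C/C(=[C:7]1\[CH2:5][C:8](=O)[O:2]1)C1OCCO1`, a lactone built on a four-membered ring. In that ring, O2 links C7 to C8, and C5 is a methylene group between C7 and C8. C8 also carries the carbonyl oxygen. C7 has an exocyclic double bond to a carbon that bears a methyl group and a dioxolane ring, attached through the ring carbon between its two oxygens.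

The right side has two molecules. One is the ketene `CC(=[C:7]=[O:2])C1OCCO1`, with C7 at its centre and O2 as its oxygen. The other is the parent ketene `[CH2:5]=[C:8]=O`, with C5 as its methylene end and C8 at its centre.

Reaction energies are differences between the separate, relaxed molecules of the two sides; both levels are run on one set of geometries, from B3LYP-D3(BJ)/def2-SVP; electronic energies in the gas phase are used throughout. This step's reaction energy reads 26.0 kcal/mol at B3LYP/def2-SVP and 29.1 kcal/mol at B3LYP-D3(BJ)/def2-SVP: the reaction energy shifts by +3.1 kcal/mol. In this class, with 54 steps counted, the median shift is +3.9 kcal/mol and eight of ten fall between +3.2 kcal/mol and +5.5 kcal/mol; among those counted, this step lies under that span. For a further step of this class, the estimate of the reaction energy at B3LYP-D3(BJ)/def2-SVP is the value at B3LYP/def2-SVP plus 3.9 kcal/mol, usually to within 1.6 kcal/mol (how far the span above reaches from its median); what the margin covers is the shift's spread among the counted steps, not the error of either level. Applied to this step, the rule turns 26.0 kcal/mol into 29.9 kcal/mol (plus 3.9 kcal/mol); the value computed at B3LYP-D3(BJ)/def2-SVP is 29.1 kcal/mol; the difference, 0.8 kcal/mol, is inside the margin; a step beyond the span's end nearer the median can still lie inside the margin, which is the span's longer side.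

How often such an estimate holds was counted on some computed cases of the class; for further cases it may hold less often.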